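`c1cncc([C:1]([CH2:5][CH2:8][CH:2]=[CH2:4])=[CH2:7])c1`

Read off the drawing: a pyridine ring sits on C1, joined through a ring carbon with one ring carbon between it and the nitrogen, while the other five reacting carbons carry only hydrogens and chain carbons. The step as drawn: `c1cncc([C:1]([CH2:5][CH2:8][CH:2]=[CH2:4])=[CH2:7])c1>>c1cncc([C:1](=[CH2:5])[CH2:7][CH2:4][CH:2]=[CH2:8])c1`. The step drawn here, read from left to right, is a Cope rearrangement.

The reactant is a chain of six carbons with a double bond at each end. Along the chain the atoms run C7, C1, C5, C8, C2, C4. C7 and C1 share one double bond, C2 and C4 share the other, and C5 and C8 are two methylene groups linking them. C7 and C4 are methylene ends. C1 bears no hydrogen: its three neighbours are C7, C5 and the ring carbon. C2 bears one hydrogen. The pyridine nitrogen stands outside the reacting atoms, and the molecule carries no formal charge.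

One bond forms and one breaks. C4-C7 forms, joining the two methylene ends of the chain. C5-C8 breaks, in the middle of the chain. C2-C8 rises to a double bond and C1-C5 rises to a double bond, while C2-C4 drops to a single bond and C1-C7 drops to a single bond. At the saddle point the reacting atoms form a ring of six atoms, in a chair. In the product, C1 still bears the pyridine ring and now holds C5 as its methylene end, C2 now holds C8 as a methylene end, and C4 and C7 are the two linking methylene groups. With the labels taken away, `C=CCCC(=C)c1cccnc1` is the very structure of `C=CCCC(=C)c1cccnc1`: the molecule becomes itself with its labelled atoms exchanged.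

Barriers from the reactant at its lowest located minimum, in electronic energy, in the gas phase, on geometries optimised at B3LYP-D3(BJ)/def2-SVP. From B3LYP-D3(BJ)/def2-SVP to ωB97M-V/def2-TZVP this step's barrier goes from 30.0 kcal/mol to 36.6 kcal/mol: by +6.6 kcal/mol. In its class, 506 steps computed alike, the same change comes to +7.2 kcal/mol in the median and to between +5.5 kcal/mol and +9.3 kcal/mol in eight of ten: this step lies inside that span. Add the class's median to a barrier at B3LYP-D3(BJ)/def2-SVP: in eight of ten or more of these steps the sum lay within 2.1 kcal/mol of the barrier at ωB97M-V/def2-TZVP; on a next step of the class allow for as much. For this step the sum is 37.2 kcal/mol and the barrier at ωB97M-V/def2-TZVP 36.6 kcal/mol: 0.6 kcal/mol apart, within the allowance.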